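Start with what sits at the reacting atoms in the reaction as drawn: `C[N+:8](=[CH2:1])[N-:4]C(=O)C(F)(F)F.Cl[C:7]#[CH:2]>>C[N:8]1[CH2:1][C:7](Cl)=[CH:2][N:4]1C(=O)C(F)(F)F`. As drawn, from left to right, this step is a 1,3-dipolar cycloaddition of an azomethine imine to an alkyne.

The first molecule, `[CH2:1]=[N+:8](C)[N-:4]C(=O)C(F)(F)F`, offers a run of three atoms: C1, N8 and N4. C1 is a methylene end, with two hydrogens and a double bond to N8. N8 carries a methyl group and the formal positive charge. N4 carries the formal negative charge and a trifluoroacetyl group, bonded through its carbonyl carbon, which puts that carbonyl right next to a reacting atom. The second molecule, `[CH:2]#[C:7]Cl`, is chloroacetylene: C7 carries the chlorine, C2 carries one hydrogen, and a triple bond joins them. The product side holds one molecule, `C[N:8]1[CH2:1][C:7](Cl)=[CH:2][N:4]1C(=O)C(F)(F)F`, a neutral five-membered ring in which the two nitrogens are neighbours, and neither nitrogen carries a formal charge. The new bonds are C1-C7 and N4-C2. No atom leaves its partner: C1-N8 drops to a single bond, and C7-C2, triple in the alkyne, stands as a double bond in the ring. The chlorine sits on the ring carbon bonded to C1, and the hydrogen on the ring carbon bonded to N4.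

The comparison is of electronic energies in the gas phase; reaction energies are differences between the separate, relaxed molecules of the two sides; only the level of the energy changes: the geometries are those of B3LYP-D3(BJ)/def2-SVP. For this step the calculation gives a reaction energy of -59.2 kcal/mol at B3LYP/def2-SVP and of -66.2 kcal/mol at B3LYP-D3(BJ)/def2-SVP, a shift of -7.0 kcal/mol. For this class (137 counted steps), the shift has its median at -7.9 kcal/mol; -9.4 kcal/mol to -6.8 kcal/mol holds eight of ten; among those counted, this step lies inside that span. With a further step of this class in hand, take 7.9 kcal/mol off the value at B3LYP/def2-SVP, and the result estimates its reaction energy at B3LYP-D3(BJ)/def2-SVP, give or take 1.5 kcal/mol, that span's farthest reach from its median; such a margin covers the move from one level to the other and says nothing of the error left at the second. On this step: -59.2 kcal/mol less 7.9 kcal/mol gives -67.1 kcal/mol; at B3LYP-D3(BJ)/def2-SVP the calculation gives -66.2 kcal/mol, a gap of 0.9 kcal/mol, inside the margin.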